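Student: For `C1COC([C:2]#[N+:5][S-:6])O1.C1C[C:7](=[O:1])C1>>C1C[C:7]2(C1)[C:2](C1OCCO1)=[N:5][S:6][O:1]2`, what happens to the atoms on the way from left to right, and how high is the barrier?

Tutor: Start with the bonds. Two new bonds have to be made, C2-C7 and S6-O1. The drawing also changes two existing bonds: C2-N5 is triple on the left and double on the right, and C7-O1 drops to a single bond.

Now look at each partner in turn. In `[S-:6][N+:5]#[C:2]C1OCCO1` the atoms C2, N5 and S6 form a chain, with a formal plus charge on N5 and a formal minus charge on S6. C2 also carries a ring, and it is attached to the ring carbon that stands between the two oxygen atoms. That ring has five members. The other partner, `[O:1]=[C:7]1CCC1`, is a ketone with a four-membered carbon ring. Its carbonyl carbon is C7 and its oxygen is O1.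

Each end of the chain meets one atom of the carbonyl group: C2 meets C7, and S6 meets O1. The product `C1C[C:7]2(C1)[O:1][S:6][N:5]=[C:2]2C1OCCO1` holds a new five-membered ring beside the two rings that were already there. The new ring runs C7, C2, N5, S6, O1, and C7 belongs to both this ring and the carbon ring.

The step drawn here, read from left to right, is a 1,3-dipolar cycloaddition of a nitrile sulfide to a carbonyl group. This way round is one of two ways in which these two partners could add; calculation alone does not settle which way such partners take in an experiment.

For the numbers from here on, unless something else is named, an energy here is an electronic energy at B3LYP-D3(BJ)/def2-SVP in the gas phase and a barrier is counted from the complex of the two partners. In the same way, bond orders are Wiberg bond orders in the IAO basis and charges are IAO charges.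

Now watch C2 with C7, and S6 with O1, the two pairs that have to join. At 27% of the stretch of the path in which the bonds change, the electronic energy at B3LYP-D3(BJ)/def2-SVP in the gas phase is 22.2 kcal/mol above the complex of the two partners, with C2-C7 at 2.19 Å (bond order 0.21), S6-O1 at 2.63 Å (0.12).

Where on the path does the transition state lie? The transition state comes at 42% of the stretch of the path in which the bonds change.

How high does it stand? The computed height is a 25.3 kcal/mol barrier above the complex of the two partners, in electronic energy at B3LYP-D3(BJ)/def2-SVP in the gas phase, with a 28.4 kcal/mol barrier above the complex of the two partners, in electronic energy at ωB97M-V/def2-TZVP//B3LYP-D3(BJ)/def2-SVP in the gas phase beside it.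

How far have the two forming bonds come at the transition state? At the transition state the two forming bonds stand, on average, at 36% of their change in bond order; under 40% counts as early and over 60% as late, so it is early; the per cent of the stretch measures something else, the place on the way.

The path has a single stage.

Now go on along the path and look again at C2-C7 and S6-O1. At 73% of the stretch of the path in which the bonds change, the electronic energy at B3LYP-D3(BJ)/def2-SVP in the gas phase is 15.2 kcal/mol above the complex of the two partners, with C2-C7 at 1.60 Å (bond order 0.87), S6-O1 at 2.26 Å (0.57).

From the point at 73% of that stretch the energy has 21.0 kcal/mol yet to fall to the minimum at the product end of the path. The calculation gives a reaction energy of -5.8 kcal/mol between the minima at the two ends of the path, in electronic energy at B3LYP-D3(BJ)/def2-SVP in the gas phase. With the geometries unchanged, a better level, ωB97M-V/def2-TZVP, gives this step a reaction energy of -18.5 kcal/mol.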